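The question is how high the barrier is on each of the four paths by which the nitrone and the alkene below can join, and how their transition states compare. In `C1C[N+:4]([O-:2])=[CH:8]C1` the oxygen O2 stands on the ring nitrogen N4, and N4 is double-bonded to C8, a ring carbon with one hydrogen and a ring methylene as neighbours. The ring has five atoms, and the formal charges sit on N4 and O2. In `C/[CH:7]=[CH:3]/C(F)(F)F` the double bond joins C7, which bears the methyl group, to C3, which bears the trifluoromethyl group, and the two groups stand trans as drawn.

Two bonds form on every path, one at O2 and one at C8. One pairing forms C8-C3 and O2-C7, and these are the methyl-bearing carbon at oxygen paths: `C1C[N+:4]([O-:2])=[CH:8]C1.C/[CH:7]=[CH:3]/C(F)(F)F>>C[C@H:7]1[O:2][N:4]2CCC[C@@H:8]2[C@@H:3]1C(F)(F)F`. The other forms C8-C7 and O2-C3, and these are the methyl-bearing carbon at carbon paths: `C1C[N+:4]([O-:2])=[CH:8]C1.C/[CH:7]=[CH:3]/C(F)(F)F>>C[C@@H:7]1[C@H:8]2CCC[N:4]2[O:2][C@H:3]1C(F)(F)F`. In both pairings C8-N4 drops to a single bond, and so does the bond between C3 and C7. At the transition state the reacting atoms form a ring of five atoms on all four paths. Each pairing comes as an exo and an endo path, with the methyl group as reference.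

The forecaster reasoned that the main orbital interaction would join the nitrone oxygen to the carbon carrying the withdrawing group, and was probably mistaken, since the usual polarity makes the other alkene carbon, C7, the electrophilic partner for that oxygen. It judged that the trifluoromethyl group should stay away from C8 in its ring. The forecaster expected that both methyl-bearing carbon at carbon paths would have barriers below both methyl-bearing carbon at oxygen paths. It reasoned that the ring methylenes beside C8 would trouble anything placed endo. The forecaster expected that exo would lie below endo within each pairing.

Here the level is ωB97M-V/def2-TZVP//B3LYP-D3(BJ)/def2-SVP in the gas phase, energies are told in electronic energy and a barrier is measured from the separated molecules, save where something else is named. Now the four barriers. The blind forecast that the barriers would rise in the order the exo methyl-bearing carbon at carbon path, the endo methyl-bearing carbon at carbon path, the exo methyl-bearing carbon at oxygen path and the endo methyl-bearing carbon at oxygen path does not hold: in rising order of the barrier in electronic energy above the separated molecules at ωB97M-V/def2-TZVP//B3LYP-D3(BJ)/def2-SVP in the gas phase: the exo methyl-bearing carbon at oxygen path, 8.2 kcal/mol; the endo methyl-bearing carbon at oxygen path, 10.0 kcal/mol; the exo methyl-bearing carbon at carbon path, 12.7 kcal/mol, and the endo methyl-bearing carbon at carbon path, 13.0 kcal/mol, about the same.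

Next, the transition states. By bond order is meant the Wiberg bond order in the IAO basis, by charge the IAO charge, at B3LYP-D3(BJ)/def2-SVP. The transition state is central in all four paths. Start with the pairing that forms C8-C3 and O2-C7. The two forming bonds have made 43% of their change in bond order on average at the transition state of the exo methyl-bearing carbon at oxygen path, with a synchronicity of 0.94 at the transition state of the exo methyl-bearing carbon at oxygen path. The two forming bonds have made 40% of their change in bond order on average at the transition state of the endo methyl-bearing carbon at oxygen path, with a synchronicity of 0.96 at the transition state of the endo methyl-bearing carbon at oxygen path. At the transition state of the exo methyl-bearing carbon at oxygen path, O2-C7 and C8-C3 are about equally far along, and O2-C7 and C8-C3 are about equally far along at the transition state of the endo methyl-bearing carbon at oxygen path. The pairing that forms C8-C7 and O2-C3 comes next. The two forming bonds have made 42% of their change in bond order on average at the transition state of the exo methyl-bearing carbon at carbon path, with a synchronicity of 0.89 at the transition state of the exo methyl-bearing carbon at carbon path. The two forming bonds have made 41% of their change in bond order on average at the transition state of the endo methyl-bearing carbon at carbon path, with a synchronicity of 0.92 at the transition state of the endo methyl-bearing carbon at carbon path.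

The charges on the alkene carbons come next. Those carbons carry a charge of -0.28 e on C3 at the transition state of the exo methyl-bearing carbon at oxygen path and a charge of -0.02 e on C7. In turn they carry a charge of -0.27 e on C3 at the transition state of the endo methyl-bearing carbon at oxygen path and a charge of -0.03 e on C7. The other pairing has a charge of -0.15 e on C7 at the transition state of the exo methyl-bearing carbon at carbon path and a charge of -0.15 e on C3. Its second path has a charge of -0.16 e on C7 at the transition state of the endo methyl-bearing carbon at carbon path and a charge of -0.14 e on C3.

Now exo against endo where the methyl-bearing carbon ends at oxygen. The exo methyl-bearing carbon at oxygen path is favoured over the endo methyl-bearing carbon at oxygen path, of the paths computed, and the barrier in electronic energy above the separated molecules at ωB97M-V/def2-TZVP//B3LYP-D3(BJ)/def2-SVP in the gas phase of the exo methyl-bearing carbon at oxygen path lies 1.8 kcal/mol below that of the endo methyl-bearing carbon at oxygen path. Across the two pairings, the barrier in electronic energy above the separated molecules at ωB97M-V/def2-TZVP//B3LYP-D3(BJ)/def2-SVP in the gas phase of the exo methyl-bearing carbon at oxygen path lies 4.5 kcal/mol below that of the exo methyl-bearing carbon at carbon path. The four barriers span a range of 4.8 kcal/mol between the lowest and the highest value of the barrier in electronic energy above the separated molecules at ωB97M-V/def2-TZVP//B3LYP-D3(BJ)/def2-SVP in the gas phase in the series. The calculation also has a barrier on the exo methyl-bearing carbon at oxygen path of 2.2 kcal/mol in electronic energy above the separated molecules at B3LYP-D3(BJ)/def2-SVP in the gas phase. Beside it stands a barrier on the endo methyl-bearing carbon at oxygen path of 4.5 kcal/mol in electronic energy above the separated molecules at B3LYP-D3(BJ)/def2-SVP in the gas phase. The other pairing has a barrier on the exo methyl-bearing carbon at carbon path of 6.5 kcal/mol in electronic energy above the separated molecules at B3LYP-D3(BJ)/def2-SVP in the gas phase. Beside that stands a barrier on the endo methyl-bearing carbon at carbon path of 7.5 kcal/mol in electronic energy above the separated molecules at B3LYP-D3(BJ)/def2-SVP in the gas phase.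

Now the products. In rising order of the reaction energy in electronic energy between the separate, relaxed molecules of the two sides at ωB97M-V/def2-TZVP//B3LYP-D3(BJ)/def2-SVP in the gas phase: the endo methyl-bearing carbon at oxygen path, -36.1 kcal/mol; the exo methyl-bearing carbon at oxygen path, -33.7 kcal/mol, and the exo methyl-bearing carbon at carbon path, -32.9 kcal/mol, about the same; the endo methyl-bearing carbon at carbon path, -31.8 kcal/mol. Does the reaction energy go along with the barrier here?

Among the four paths, in three of the four pairs that differ in both, the lower barrier in electronic energy above the separated molecules at ωB97M-V/def2-TZVP//B3LYP-D3(BJ)/def2-SVP in the gas phase goes with the lower reaction energy between the separate, relaxed molecules of the two sides, in the other one with the higher; in one further pair the barrier differs though the reaction energy does not.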